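`Fc1ccc([C:3]#[N+:7][O-:9])cc1.CS[C:4]#[CH:1]>>CS[c:4]1[o:9][n:7][c:3](-c2ccc(F)cc2)[cH:1]1`

`Fc1ccc([C:3]#[N+:7][O-:9])cc1.FC(F)(F)[C:4]#[CH:1]>>Fc1ccc(-[c:3]2[n:7][o:9][c:4](C(F)(F)F)[cH:1]2)cc1`

Each of the two reactions drawn here, read from left to right, is a 1,3-dipolar cycloaddition of a nitrile oxide to an alkyne.

Same in the methylthio member and the trifluoromethyl member: the nitrile oxide `Fc1ccc([C:3]#[N+:7][O-:9])cc1`. Its chain runs C3, N7, O9. C3 is triple-bonded to N7, N7 carries the formal plus charge and O9 the formal minus charge, and C3 also holds a phenyl ring with a fluorine para to it. The partner is a terminal alkyne in both, with C1 carrying the hydrogen and C4 carrying the substituent. Two bonds form, the same two in both members: C3-C1 and O9-C4. So the ends of the chain close onto the two alkyne carbons, O9 onto the substituted one and C3 onto the hydrogen-bearing one. Nothing breaks as drawn: N7-O9, C3-N7 and C1-C4 all stay in the product as bonds of the new ring.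

Now the one change. The methylthio member has `CS[C:4]#[CH:1]`, with sulfur on C4 and a methyl on the sulfur. The trifluoromethyl member has `FC(F)(F)[C:4]#[CH:1]`, with a carbon bearing three fluorines on C4. In both, the varied group stands directly on C4, an atom that gains a bond.

Products: each member gives an isoxazole, a five-membered ring running O9, N7, C3, C1, C4 and back to O9. The fluorophenyl ring stays on C3, C1 keeps its hydrogen, and C4 holds the varied group beside the ring oxygen: `CSc1cc(-c2ccc(F)cc2)no1` for the methylthio member, `Fc1ccc(-c2cc(C(F)(F)F)on2)cc1` for the trifluoromethyl member.

The zero of both barriers is the separated molecules; every barrier below is an electronic energy in the gas phase; the geometries come from B3LYP-D3(BJ)/def2-SVP for both levels; two barriers that lie 1.0 kcal/mol or less apart count as too close to call. At B3LYP-D3(BJ)/def2-SVP the barrier is 8.6 kcal/mol for the methylthio member and 9.0 kcal/mol for the trifluoromethyl member; at 0.4 kcal/mol apart the two are too close to call. At ωB97M-V/def2-TZVP the calculation gives 15.2 kcal/mol for the methylthio member and 12.6 kcal/mol for the trifluoromethyl member; the gap is 2.6 kcal/mol, and the lower barrier is the trifluoromethyl member's. Set against B3LYP-D3(BJ)/def2-SVP, ωB97M-V/def2-TZVP moves the methylthio member's barrier by +6.6 kcal/mol and the trifluoromethyl member's by +3.6 kcal/mol; taken as the trifluoromethyl member's barrier less the methylthio member's, the gap is +0.4 kcal/mol at B3LYP-D3(BJ)/def2-SVP and -2.6 kcal/mol at ωB97M-V/def2-TZVP, a move of 3.0 kcal/mol. With 182 pairs of 139 reactions of this class counted, by size, the median move is 4.2 kcal/mol for a barrier and 0.3 kcal/mol for a gap, and eight gaps of ten move by 0.8 kcal/mol or less; 99 of the pairs have a gap that is called at B3LYP-D3(BJ)/def2-SVP: at ωB97M-V/def2-TZVP the order is kept in 88 of these, turned round in none and too close to call in 11; this pair is among those counted. Where a further pair of the class comes in, the gap at B3LYP-D3(BJ)/def2-SVP stands for the gap at ωB97M-V/def2-TZVP, give or take 0.8 kcal/mol in eight cases of ten; a barrier by itself moves by 4.2 kcal/mol in the median, at least twice as far as a gap (0.3 kcal/mol); these numbers are on the change of level alone, not on how true either level is. For this pair the gap's move is 3.0 kcal/mol: beyond the 0.8 kcal/mol that covers eight cases of ten; at B3LYP-D3(BJ)/def2-SVP the two are too close to call; at ωB97M-V/def2-TZVP the trifluoromethyl member has the lower barrier.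

How often such an estimate holds was counted on some computed cases of the class; for further cases it may hold less often.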